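In the reaction `[CH:5]#[N+:6][S-:2].C[C:4](C)=[CH:3]c1ccc(Cl)cc1>>C[C:4]1(C)[CH:5]=[N:6][S:2][C@H:3]1c1ccc(Cl)cc1`, two bonds have to be made, C5-C4 and S2-C3, and two have to change their order, C5-N6 and C4-C3.

What does each reactant bring to these bonds? One reactant is a chain of three atoms: C5, N6 and S2. C5 carries one hydrogen and a triple bond to N6. N6 bears a formal positive charge, and S2 bears a formal negative charge. The other reactant has a double bond between C3 and C4. C4 carries two methyl groups, while C3 carries one hydrogen and a chlorophenyl group, with the chlorine para to C3.

Which end of the chain goes to which end of the double bond? The connectivity of the product settles this: C5 is bonded to C4, and S2 is bonded to C3. The two methyl groups stay on C4, which ends up with four carbon neighbours. The chlorophenyl group stays on C3, which is now bonded to S2, to C4 and to its hydrogen.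

What does the product look like as a whole? Three atoms of the chain and two atoms of the double bond close a five-membered ring of C4, C5, N6, S2 and C3. C5-N6, triple in the reactant, is a double bond in the product, and C4-C3 drops to a single bond. Neither formal charge remains as drawn. C3 is a stereocentre, drawn with one configuration.

How high is the barrier of this step?

No structure was relaxed in a solvent: each number there rests on single points at the gas-phase geometries and is set against the gas phase; energies are electronic, at B3LYP-D3(BJ)/def2-SVP, the barrier counted from the complex of the two partners; 0.5 kcal/mol or less counts as about the same. The calculation gives this step a barrier of 13.7 kcal/mol in the gas phase.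

For acetonitrile, the conductor-like model leaves the barrier unchanged to the tenth of a kcal/mol; SMD lowers it by 0.2 kcal/mol: both count as about the same as in the gas phase. For toluene, the conductor-like model raises the barrier by 0.1 kcal/mol; SMD raises it by 0.2 kcal/mol: both count as about the same as in the gas phase. In the conductor-like model the barrier comes out about the same in acetonitrile and in toluene: 0.1 kcal/mol apart.

By charge is meant the IAO charge. As drawn, the labelled atoms are C5, N6 and S2 of the three-atom chain and C3 and C4 of the double bond; at them C5-C4 and S2-C3 form, C5-N6 goes from triple to double, and C4-C3 drops to a single bond. Signs aside, the labelled atoms bear about as much charge at the transition state as at the reactant end of the path. In every 100 steps computed alike whose labelled atoms bear about as much charge, signs aside, at the transition state, acetonitrile in the conductor-like model lowers the barrier in 46, raises it in 18 and leaves it about the same in 36: this step belongs to the 36 with about the same barrier; in SMD acetonitrile leaves this step's barrier about the same.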